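Notes on one step, drawn as `N(C)(C)S(=O)(=O)c1cc2c(cc1)[nH]c(=O)[c:3](=[O:5])[nH:4]2.C[OH:6]>>c1(cc2[n:4][c:3](c(=O)[nH]c2cc1)[OH:5])S(=O)(=O)N(C)C.C[OH:6]`.

The forecaster pictured the methanol as a relay bridging the ring amide of the substrate. It reasoned that this relay would give a lower barrier than a direct shift without the helper. The forecaster argued that the neighbouring second carbonyl and the sulfonamide on the benzo ring would make the hydrogen on N4 more acidic. It reasoned that the same groups would make O5 less basic. It judged that these effects would roughly cancel, and that the barrier should stay close to that of simple amides and pyridones with one protic helper. It expected zero-point losses in the proton transfers to lower the electronic barrier. The forecaster reasoned that the entropy cost should be small for partners bound in a cycle. The forecaster argued that the oxygen-side transfer should run ahead. It reasoned that the carbonyl oxygen would grab the proton as the nitrogen lone pair developed. It expected H6 to sit close to O5 in the transition state. It expected H4 to be stretched from N4 toward O6.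

The change drawn is a proton shift from a nitrogen to the oxygen of the carbonyl group beside it, with methanol carrying the proton.

In the drawn substrate, C3 bears O5 as a carbonyl oxygen and N4 bears H4. The methanol brings H6 on O6. In the product the former H6 sits on O5 and the former H4 sits on O6, C3-N4 rises to a double bond and C3-O5 becomes single.

Both energies and geometries rest on OrbMol v2 (a neural network potential). The potential was built to copy ωB97M-V with def2-TZVPD. Every electronic energy carries a correction from a small network taught on like steps at the potential's target DFT level. For these notes, barriers count from the complex of the two partners, as gas-phase free energy (1 atm, 298 K, low modes treated after Grimme).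

For the whole step the calculation puts down a reaction energy of 4.7 kcal/mol between the path's two minima, where the products remain together as one complex. How high is the climb? The calculation lands on a 14.1 kcal/mol barrier. The blind guess of 18.0 kcal/mol for the barrier turned out 3.9 kcal/mol too high. The barrier counts from a single arrangement and conformer of the partners, and a lower one may exist.

Now the geometry. The two bonds that break show N4-H4 at 1.02 Å at the reactant end of the path and H6-O6 at 0.97 Å at the reactant end of the path. The two that form show an O5-H6 separation of 0.99 Å in the path's last minimum and H4-O6 at 0.97 Å at the end of the path. On the methanol side the optimised structure has H4-O6 of length 1.13 Å in the transition state and H6-O6 at 1.11 Å at the saddle.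

The Wiberg bond orders stem from GFN2-xTB. The heavy-atom frame shows C3-N4 with a bond order of 1.40 at the saddle and C3-O5 with a bond order of 1.46. Around H4 the picture has N4-H4 with a bond order of 0.29 and H4-O6 with a bond order of 0.56. Around H6 it has O5-H6 with a bond order of 0.26 and H6-O6 with a bond order of 0.56. The guess that the oxygen-side transfer would run ahead did not hold, as the nitrogen-side transfer is further along.

Now O5, which shows an O5-H6 separation of 1.37 Å at the transition state. The guess of 1.17 Å for O5-H6 lay 0.20 Å too short. On the nitrogen side there is N4-H4 at 1.41 Å at the saddle point. The guess of 1.28 Å for N4-H4 ended up 0.13 Å too short. The correction enters the electronic energy only, and the thermal terms are the potential's own.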